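`CC[C:7]#[N+:5][N-:9]C.C[C:3]#[C:4]C(F)F`

The alkyne `C[C:3]#[C:4]C(F)F` carries a methyl group on C3 and a difluoromethyl group on C4. Its partner links C7, N5 and N9 in a chain, with a methyl group on N9 and the group that varies on C7: ethyl in `CC[C:7]#[N+:5][N-:9]C`, trifluoromethyl in `C[N-:9][N+:5]#[C:7]C(F)(F)F`. The change thus sits directly on a reacting atom, one end of the new bond C7-C3. C7-C3 and N9-C4 form, and a ring of five atoms closes: `CC[C:7]#[N+:5][N-:9]C.C[C:3]#[C:4]C(F)F>>CC[c:7]1[n:5][n:9](C)[c:4](C(F)F)[c:3]1C` for the ethyl member and `C[N-:9][N+:5]#[C:7]C(F)(F)F.C[C:3]#[C:4]C(F)F>>C[n:9]1[n:5][c:7](C(F)(F)F)[c:3](C)[c:4]1C(F)F` for the trifluoromethyl member.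

The forecaster reasoned that the barrier would depend on the cost of bending the linear partner and on the match of its frontier orbitals with those of the alkyne. An ethyl group should leave forward donation from the partner into the alkyne as the main interaction, and that interaction would be middling. A trifluoromethyl group should pull the orbital levels of the partner down, and it would open reverse donation from the alkyne. The forecaster argued that this group should also make the bending cost less. The forecaster expected the trifluoromethyl member to have the lower barrier, and it guessed a definite size for the gap.

The setting, unless another is named: electronic energy, ωB97M-V/def2-TZVP//B3LYP-D3(BJ)/def2-SVP, the gas phase, with a barrier measured from the complex of the two partners. The blind forecast that the trifluoromethyl member would have the lower barrier does not hold: the barrier in electronic energy above the complex of the two partners at ωB97M-V/def2-TZVP//B3LYP-D3(BJ)/def2-SVP in the gas phase for the ethyl member, 10.6 kcal/mol, is lower than that for the trifluoromethyl member, 11.7 kcal/mol. As to the size of the gap, the blind forecast of 2.0 kcal/mol for the gap by which the trifluoromethyl member would lie below the other, both barriers taken in electronic energy above the complex of the two partners at ωB97M-V/def2-TZVP//B3LYP-D3(BJ)/def2-SVP in the gas phase, came out 3.1 kcal/mol too large. In the calculation, the barrier in electronic energy above the complex of the two partners at ωB97M-V/def2-TZVP//B3LYP-D3(BJ)/def2-SVP in the gas phase of the ethyl member lies 1.1 kcal/mol below that of the trifluoromethyl member.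

Bond orders are Wiberg bond orders in the IAO basis, at B3LYP-D3(BJ)/def2-SVP. The group that varies stands on C7. The bond to ask about next is C7-C3, then N9-C4. At the transition state of the ethyl member, C7-C3 and N9-C4 are about equally far along. C7-C3 and N9-C4 are about equally far along at the transition state of the trifluoromethyl member. The two members are about the same in the mean share of their change in bond order that the two forming bonds have made, the share of its change in bond order that C7-C3 has made, the share of its change in bond order that N9-C4 has made and the synchronicity, all at the transition state. On the position along the path, the transition state is early in both members.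

The path ends in the ring products `CCc1nn(C)c(C(F)F)c1C` and `Cc1c(C(F)(F)F)nn(C)c1C(F)F`. For these two ends, the reaction energy in electronic energy between the minima at the two ends of the path at ωB97M-V/def2-TZVP//B3LYP-D3(BJ)/def2-SVP in the gas phase for the trifluoromethyl member, -110.9 kcal/mol, is lower than that for the ethyl member, -106.3 kcal/mol. For comparison, the ethyl member has a barrier of 8.9 kcal/mol in electronic energy above the complex of the two partners at B3LYP-D3(BJ)/def2-SVP in the gas phase for the ethyl member. The trifluoromethyl member has a barrier of 9.2 kcal/mol in electronic energy above the complex of the two partners at B3LYP-D3(BJ)/def2-SVP in the gas phase for the trifluoromethyl member.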